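What moves first in this molecule, the migrating carbon or the departing nitrogen?

Here is the step as drawn: `C[Si](C)(C)OC[CH2:4][C:9](=O)[N:2]=[N+:1]=[N-:7]>>C[Si](C)(C)OC[CH2:4][N:2]=[C:9]=O.[N:1]#[N:7]`

As drawn, from left to right, this step is a Curtius rearrangement.

I start with the atoms. C4 is a methylene carbon bonded to C9, the carbonyl carbon. Its other neighbour is a second methylene carbon, which bears the oxygen of the trimethylsilyl ether. C9 carries N2. N2 carries the chain of N1 and N7.

Now the bookkeeping. One bond forms: C4-N2. Two bonds break: C4-C9 and N2-N1. C9-N2 rises to a double bond. N1-N7 ends as the triple bond of the nitrogen molecule. So C4 has to move from C9 to N2, and N1 and N7 have to leave as a unit.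

That leaves me with open questions. Do these changes run through one saddle point with no intermediate? Which of the three bonds has come the greatest distance there? I take them in turn.

The shape of the path comes first: the path runs in one stage. I look at the reactant end and note an N2-N1 distance of 1.24 Å at the reactant end of the path and a C4-C9 distance of 1.51 Å. The saddle point shows C4-N2 at 2.18 Å and C4-C9 at 1.59 Å and N2-N1 at 1.82 Å at the transition state.

Distances alone leave me short, and I need a measure of bonding. By bond order is meant the Wiberg bond order in the IAO basis, by charge the IAO charge, at B3LYP-D3(BJ)/def2-SVP. How far has each bond come? I read a bond order of 0.45 for N2-N1 at the transition state, beside a bond order of 0.78 for C4-C9 and a bond order of 0.17 for C4-N2. N2-N1 has covered 69% of the way to its product bond order. C4-C9 has covered 21% of the way to its product bond order, and C4-N2 has covered 16% of the way to its product bond order.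

And the sequence along the path? Along the path C4-C9 lags behind N2-N1, and along the path C4-N2 lags behind N2-N1.

Where does the saddle point lie between the two ends? The saddle point is early, and the three forming and breaking bonds have made 35% of their change in bond order on average at the transition state.

What motion carries the molecule across? The structure has a single imaginary frequency of 516i cm-1, and N2-N1 makes up 74% of the stretching of the three forming and breaking bonds in the imaginary mode.

N1 is the middle atom of the chain. What happens to its charge? I compare a charge of 0.36 e on N1 at the reactant end of the path with a charge of 0.14 e on N1 at the transition state.

Now I can turn to the energy. The level is ωB97M-V/def2-TZVP//B3LYP-D3(BJ)/def2-SVP in the gas phase and the energies are given in electronic energy, unless something else is named; a barrier is counted from the reactant at its lowest located minimum. How high is the pass? The climb comes out as a barrier of 26.9 kcal/mol in electronic energy above the reactant at its lowest located minimum at ωB97M-V/def2-TZVP//B3LYP-D3(BJ)/def2-SVP in the gas phase.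

Where does the step end? The calculation puts the end of it at a reaction energy of -53.7 kcal/mol in electronic energy between the separate, relaxed molecules of the two sides at ωB97M-V/def2-TZVP//B3LYP-D3(BJ)/def2-SVP in the gas phase.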